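`C[N:6]1C[C:4](O)=[CH:2]O[C:5]1=O`

Two bonds form in this reaction, C5-C2 and N6-C4, and one bond, N6-C5, breaks; which other reactions change the same bonds, and what do their barriers say about this one? The structures come before the numbers. The reactant `C[N:6]1C[C:4](O)=[CH:2]O[C:5]1=O` is a six-membered ring. In it N6 carries a methyl group and is bonded to C5, which holds an exocyclic oxygen and is linked through the ring oxygen to C2. C2 is joined by a double bond to C4, C4 bears a hydroxyl group, and a methylene group leads from C4 back to N6. The product `C[N:6]1C[C@@:4]1(O)[C@H:2]1O[C:5]1=O` holds two three-membered rings. One is made of N6, the methylene carbon and C4. The other is made of C2, the ring oxygen and C5. The two small rings are joined through C4-C2, which drops to a single bond. N6 thus leaves C5 and ends on C4, while C5 ends on C2. At the saddle point the reacting atoms C2, C4, N6 and C5 form a ring of four atoms.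

How high is the climb for such a reorganisation? On the conventions, what follows is electronic energy at ωB97M-V/def2-TZVP on geometries from B3LYP-D3(BJ)/def2-SVP in the gas phase wherever nothing else is named, with each barrier counted from the minimum at the reactant end of the path. For this rearrangement the calculation finds a barrier of 89.8 kcal/mol in electronic energy above the minimum at the reactant end of the path at ωB97M-V/def2-TZVP//B3LYP-D3(BJ)/def2-SVP in the gas phase. The product side is described by a reaction energy of 50.7 kcal/mol in electronic energy between the minima at the two ends of the path at ωB97M-V/def2-TZVP//B3LYP-D3(BJ)/def2-SVP in the gas phase.

What could have been said of this barrier from related reactions alone? What makes these reactions one class: C5-C2 and N6-C4 form, N6-C5 breaks, and C4-C2 changes its bond order; one reactant molecule; the RGD1 data set, computed anew at B3LYP-D3(BJ)/def2-SVP. Nothing else is shared by rule. The numbers of the class are counted over the 32 reactions of this class from the RGD1 data set that we have computed anew, each with a path of our own that joins its two ends. The anchor is a median barrier of the class of 79.4 kcal/mol in electronic energy above the minimum at the reactant end of the path. The spread around it is marked at one end by a 10th-percentile barrier of the class of 65.1 kcal/mol and at the other by a 90th-percentile barrier of the class of 103.4 kcal/mol. The energies of reaction are summarised by a median reaction energy of the class of 41.6 kcal/mol in electronic energy. Applied to the present case, the class card's estimate of 79.3 kcal/mol for the barrier in electronic energy above the minimum at the reactant end of the path at ωB97M-V/def2-TZVP//B3LYP-D3(BJ)/def2-SVP in the gas phase, made without this reaction, came out 10.5 kcal/mol too low. How reliable is this way of estimating over the whole set? The test gives a mean absolute error of 11.9 kcal/mol for the card's own estimate of the barrier in electronic energy (the median of the other members), each member left out in turn.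

The same question can be put to the geometry of the saddle point. How long are the three changing bonds there? The optimised structure has lengths of 1.53 Å for C5-C2 and 1.84 Å for N6-C4 and 1.72 Å for N6-C5 at the transition state. For the carbon-carbon bond, the class card's estimate of 1.62 Å for C5-C2 at the transition state, made without this reaction, came out 0.09 Å too long. For the bond that nitrogen makes, the class card's estimate of 1.90 Å for N6-C4 at the transition state, made without this reaction, came out 0.06 Å too long. For the bond that nitrogen gives up, the class card's estimate of 1.61 Å for N6-C5 at the transition state, made without this reaction, came out 0.11 Å too short. Among the related saddle points the range is marked by a 10th-percentile N6-C4 length of 1.66 Å at the transition states of the class and by a 90th-percentile N6-C5 length of 2.14 Å. Which of the two bonds at nitrogen is the tighter one in this case? In the computed geometry, N6-C5 at the transition state, 1.72 Å, is shorter than N6-C4, 1.84 Å. How far has the change in bonding come at this point? For that question, bond orders are Wiberg bond orders in the IAO basis, at B3LYP-D3(BJ)/def2-SVP. By this count, at the transition state, C5-C2 is further along than N6-C4, and at the transition state, C5-C2 is further along than N6-C5. As for the two bonds at nitrogen, N6-C4 and N6-C5 are about equally far along at the transition state. On the path as a whole, the transition state is late.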